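`F/[CH:1]=[CH:6]/[CH:4]=[CH2:2].c1cc(C[CH:8]=[O:5])co1`

The ring in which the bonds change holds six atoms: C1, C6, C4 and C2 of the diene `F/[CH:1]=[CH:6]/[CH:4]=[CH2:2]`, and C8 and O5 of the aldehyde `c1cc(C[CH:8]=[O:5])co1`. For the 3-furyl member the whole reaction is drawn as `F/[CH:1]=[CH:6]/[CH:4]=[CH2:2].c1cc(C[CH:8]=[O:5])co1>>F[C@@H:1]1[CH:6]=[CH:4][CH2:2][O:5][C@@H:8]1Cc1ccoc1`. C1-C8 forms and C2-O5 forms. C6-C4 rises to a double bond. C1-C6 drops to a single bond, C4-C2 drops to a single bond, and C8-O5 drops to a single bond. The product is a six-membered ring with one oxygen in it, and it keeps one carbon-carbon double bond.

The diene is the same in all eight members, with its fluorine on C1 and a plain methylene end at C2. The aldehyde carbon C8 carries a methylene in every member, and the one thing that changes is what hangs on that methylene. The varied group therefore sits one atom outside the ring of reacting atoms, bonded to none of the six.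

Sorted as drawn, the eight members fall into four groups. Three carry a benzene ring with halogens on it: the 3,5-difluorophenyl member, the 4-bromophenyl member and the pentafluorophenyl member, whose aldehyde is `O=CCc1c(F)c(F)c(F)c(F)c1F`. Two carry a six-membered ring with one nitrogen, the 3-pyridyl and the 4-pyridyl member, and these two differ just in where the nitrogen stands relative to the point of attachment. The 3-furyl member stands alone with its five-membered ring containing one oxygen. The last two have no ring on that methylene: the fluoro member `O=CCF` has a single fluorine there, and the dimethylcarbamoyl member `CN(C)C(=O)CC=O` has a carbonyl group joined to a nitrogen with two methyl groups.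

Anyone choosing an aldehyde for this ring closure has two questions. How far does changing that group move the barrier, and what else moves along with it?

The ground rules for the energies come first: the setting, unless another is named: electronic energy, ωB97M-V/def2-TZVP//B3LYP-D3(BJ)/def2-SVP, the gas phase, with a barrier measured from the separated molecules. Take the members in pairs, beginning with the five-membered ring and the lone fluorine.

The barrier in electronic energy above the separated molecules at ωB97M-V/def2-TZVP//B3LYP-D3(BJ)/def2-SVP in the gas phase for the 3-furyl member, 25.2 kcal/mol, and that for the fluoro member, 24.8 kcal/mol, are about the same.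

The next pair puts the ring with five fluorines beside a pyridyl ring.

The barrier in electronic energy above the separated molecules at ωB97M-V/def2-TZVP//B3LYP-D3(BJ)/def2-SVP in the gas phase for the pentafluorophenyl member, 24.9 kcal/mol, and that for the 3-pyridyl member, 23.9 kcal/mol, are about the same.

Then come two of the halogen-bearing rings.

The barrier in electronic energy above the separated molecules at ωB97M-V/def2-TZVP//B3LYP-D3(BJ)/def2-SVP in the gas phase for the 3,5-difluorophenyl member, 23.8 kcal/mol, and that for the 4-bromophenyl member, 23.9 kcal/mol, are about the same.

The remaining pair joins the carbonyl group to the other pyridyl ring.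

The barrier in electronic energy above the separated molecules at ωB97M-V/def2-TZVP//B3LYP-D3(BJ)/def2-SVP in the gas phase for the dimethylcarbamoyl member, 23.8 kcal/mol, and that for the 4-pyridyl member, 23.9 kcal/mol, are about the same.

For the spread over the eight members, the calculation finds a range of 1.4 kcal/mol between the lowest and the highest value of the barrier in electronic energy above the separated molecules at ωB97M-V/def2-TZVP//B3LYP-D3(BJ)/def2-SVP in the gas phase in the series. Beside that number stands a range of 2.1 kcal/mol between the lowest and the highest value of the barrier in electronic energy above the separated molecules at B3LYP-D3(BJ)/def2-SVP in the gas phase in the series.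

Which other quantity changes from member to member along with the barrier? Take the reaction energy to begin with.

In rising order of the reaction energy in electronic energy between the separate, relaxed molecules of the two sides at ωB97M-V/def2-TZVP//B3LYP-D3(BJ)/def2-SVP in the gas phase: the dimethylcarbamoyl member, -30.2 kcal/mol, and the 4-pyridyl member, -30.0 kcal/mol, and the fluoro member, -29.9 kcal/mol, about the same; the pentafluorophenyl member, -27.9 kcal/mol, and the 3,5-difluorophenyl member, -27.5 kcal/mol, and the 3-furyl member, -27.4 kcal/mol, and the 4-bromophenyl member, -27.1 kcal/mol, and the 3-pyridyl member, -26.9 kcal/mol, about the same.

Now the geometry of the saddle point. How long is C1-C8 there?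

In rising order of the length of C1-C8 at the transition state: the dimethylcarbamoyl member, 1.98 Å; the 3-furyl member, 2.02 Å, and the fluoro member, 2.02 Å, and the 3,5-difluorophenyl member, 2.03 Å, and the 3-pyridyl member, 2.03 Å, and the 4-bromophenyl member, 2.03 Å, and the 4-pyridyl member, 2.03 Å, and the pentafluorophenyl member, 2.04 Å, about the same.

And how long is C2-O5?

In rising order of the length of C2-O5 at the transition state: the pentafluorophenyl member, 2.02 Å, and the fluoro member, 2.03 Å, and the 3,5-difluorophenyl member, 2.04 Å, and the 3-furyl member, 2.04 Å, and the 3-pyridyl member, 2.04 Å, and the 4-bromophenyl member, 2.04 Å, and the 4-pyridyl member, 2.04 Å, about the same; the dimethylcarbamoyl member, 2.09 Å.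

To speak of how far the bonds have come, one convention is needed: bond orders are Wiberg bond orders in the IAO basis, at B3LYP-D3(BJ)/def2-SVP. Where on the path does the saddle point stand? The transition state is central in all eight members.

Now for one member's own details, those of the dimethylcarbamoyl member. On average the two forming bonds stand at 42% of their change in bond order at the transition state of the dimethylcarbamoyl member. Of its two new bonds, which has come further? At the transition state of the dimethylcarbamoyl member, C2-O5 is less advanced than C1-C8. How evenly do the two bonds change, there and in the fluoro member? The calculation puts a synchronicity of 0.81 at the transition state of the dimethylcarbamoyl member beside a synchronicity of 0.90 at the transition state of the fluoro member.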